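`CC/[N:4]=[CH:6]/[CH:7]=[C:9](/C)[O:5][SiH:8](C)C`

On the left of this drawing O5 holds Si8, a silicon that carries one hydrogen and two methyl groups, while N4, three carbons along the chain, carries an ethyl group: `CC/[N:4]=[CH:6]/[CH:7]=[C:9](/C)[O:5][SiH:8](C)C>>CC[N:4](/[CH:6]=[CH:7]\[C:9](C)=[O:5])[SiH:8](C)C`.

The step drawn here, read from left to right, is a 1,5-shift of a silyl group from oxygen to nitrogen.

The reactant is an open chain with an imine at one end, where N4 is double-bonded to C6, and a silyl enol ether at the other, where C7 is double-bonded to C9 and O5 is the oxygen on C9. A methyl group sits on C9, next to O5. The product is again an open chain, now an enamine at the nitrogen end and a methyl ketone at the other. On the product side, N4 has three single bonds, to the ethyl group, to C6 and to Si8, and O5 has lost its silicon. At silicon, N4-Si8 forms as a new bond and O5-Si8 breaks. Along the chain, N4-C6 drops to a single bond, C6-C7 rises to a double bond, C7-C9 drops to a single bond and C9-O5 rises to a double bond. In the reactant, C6 and O5 stand on the same side of the C7-C9 double bond; in the product, N4 and C9 stand on the same side of the C6-C7 double bond.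

A reaction energy here is the product side's energy less the reactant side's, taken between the reactant and the product, each at its lowest located minimum; the class is one in which one molecule becomes another; the geometries, the harmonic frequencies and the energies all come from one level, B3LYP-D3(BJ)/def2-SVP in the gas phase; each species counts as an ideal gas at 1 atm, 298.15 K. This step has an electronic reaction energy of -2.1 kcal/mol; in free energy it stands at -1.6 kcal/mol: a correction of +0.5 kcal/mol. This correction is made of +0.6 kcal/mol in zero-point energy and thermal enthalpy and -0.1 kcal/mol in the entropy term. Leaving the class aside and counting all 14,077 computed steps in which one molecule becomes another, none larger than 26 non-hydrogen atoms, the corrections have their median at 0.0 kcal/mol; -1.7 kcal/mol to +2.8 kcal/mol holds four in five; without a class to go by, the estimate is the electronic reaction energy itself, give or take 2.8 kcal/mol. Narrowed to this class (66 counted steps) the median correction is +1.4 kcal/mol and four in five fall between +0.3 kcal/mol and +2.5 kcal/mol; this step lies inside that range. The reaction energy in free energy of a further step of this class is estimated by its electronic reaction energy plus 1.4 kcal/mol, the margin being 1.1 kcal/mol, that range's farthest reach from its median; it is the correction's spread that the margin measures: how accurate the reaction energy is at this level is another matter. On this step the coarser rule adds nothing: -2.1 kcal/mol against -1.6 kcal/mol computed, 0.5 kcal/mol apart, inside the coarser rule's margin of 2.8 kcal/mol. By the class's median, -2.1 kcal/mol plus 1.4 kcal/mol, the estimate for this step is -0.7 kcal/mol: a gap of 0.9 kcal/mol to the computed -1.6 kcal/mol, inside the class's margin of 1.1 kcal/mol; of the two the rule by the count of molecules lands nearer.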